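The bonds to be made and broken lie between the labelled atoms of `CS[C:3]([O:2][CH2:4][C:6](C(=O)N(C)C)=[CH2:1])=[S:8]>>CS[C:3](=[O:2])[S:8][CH2:1][C:6](C(=O)N(C)C)=[CH2:4]`. As drawn, from left to right, this step is a [3,3] rearrangement of an O-allylic thiono compound to the S-allylic thiolo compound, drawn as one step. On the left stands `[CH2:1]=[C:6]([CH2:4][O:2][C:3](=[S:8])SC)C(=O)N(C)C`. Its C3 is a thiocarbonyl carbon, with S8 doubly bonded and O2 singly bonded to it, and O2 carries the methylene carbon C4. C4 is attached to C6, and C6 is the inner carbon of a terminal alkene whose methylene end is C1. On the right stands `[CH2:4]=[C:6]([CH2:1][S:8][C:3](=[O:2])SC)C(=O)N(C)C`, an isomer of the reactant. Here C3 is a carbonyl carbon, doubly bonded to O2 and singly bonded to S8, and S8 carries the methylene carbon C1. C1 is attached to C6, and the terminal alkene now ends in C4. S8-C1 is the new bond on the product side, and O2-C4 is gone. C3-O2 rises to a double bond; S8-C3 drops to a single bond. C4-C6 rises to a double bond; C6-C1 drops to a single bond. S8, C3, O2, C4, C6 and C1 are the reacting atoms, and at the transition state they form a ring of six. C6 bears the dimethylamide group, and C3 bears a methylthio group. Geometries, harmonic frequencies and energies are all computed at B3LYP-D3(BJ)/def2-SVP in the gas phase; a reaction energy here is the product side's energy less the reactant side's, taken between the reactant and the product, each at its lowest located minimum; in this class one molecule becomes another; free energies are for ideal gases at 298.15 K, each species at 1 atm. A correction of -1.9 kcal/mol leads from this step's reaction energy of -18.0 kcal/mol in electronic energy to -19.9 kcal/mol in free energy. The number of molecules stays the same, so translation and nearly all rotation carry over: the entropy term alone comes to -1.4 kcal/mol; the rest of the correction, -0.5 kcal/mol, is zero-point energy and thermal enthalpy. Whatever the class, over 14,077 computed steps in which one molecule becomes another, the largest with 26 non-hydrogen atoms, the correction has a median of 0.0 kcal/mol, and four in five lie between -1.7 kcal/mol and +2.8 kcal/mol; without a class to go by, the estimate is the electronic reaction energy itself, give or take 2.8 kcal/mol. Among 344 counted steps of this class the median correction is -1.0 kcal/mol; -1.8 kcal/mol to -0.2 kcal/mol holds four in five; this step's own correction lies under that range. With the class known, take 1.0 kcal/mol off a further step's electronic reaction energy to get the one in free energy, with a margin of 0.8 kcal/mol, as far as that range reaches from the median; what the margin covers is the correction's spread, not the error of a reaction energy. Worked on this step, the rule by the count of molecules keeps -18.0 kcal/mol; computed: -19.9 kcal/mol; 1.9 kcal/mol apart, inside the count's margin of 2.8 kcal/mol. By the class's median, -18.0 kcal/mol less 1.0 kcal/mol, the estimate for this step is -19.0 kcal/mol: a gap of 0.9 kcal/mol to the computed -19.9 kcal/mol, outside the class's margin of 0.8 kcal/mol; the nearer estimate is the class's.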